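`C[C:8](Br)=[CH2:3].FC(F)(F)[C:10](=[O:2])[O:4][OH:5]>>C[C@@:8]1(Br)[CH2:3][O:5]1.FC(F)(F)[C:10]([OH:2])=[O:4]`

`C[C:8](Br)=[CH2:3].C[C:10](=[O:2])[O:4][OH:5]>>C[C@:8]1(Br)[CH2:3][O:5]1.C[C:10]([OH:2])=[O:4]`

The two reactions drawn here belong to one class: read from left to right, each is an epoxidation of an alkene by a peracid (the Prilezhaev reaction).

The one change between the two reactions is the group on C10: trifluoromethyl in the trifluoromethyl member, methyl in the methyl member. The two epoxides are drawn as mirror images, but the hand is arbitrary: each reaction gives both enantiomers. The rest is identical, so the bond changes get told once. The alkene is the same molecule in both: C3 is its methylene end, C8 carries bromine and a methyl group, and C3-C8 is the double bond. The other molecule is the peracid. C10 carries O2 as its carbonyl oxygen and also O4; O4 is bonded to O5, and O5 to H5. Three bonds form: C3-O5 and C8-O5, which close the ring, and H5-O2. Two break: O5-O4 and O5-H5. C3-C8 drops to a single bond, C10-O2 drops to a single bond, and O4-C10 rises to a double bond. The changed group sits on C10, which keeps both its oxygens as neighbours. C10 is bonded to the reacting atoms O2 and O4 and stands two bonds from O5. Products: the epoxide, with C3, C8 and O5 in a three-membered ring and bromine and methyl on C8, plus a carboxylic acid with the former H5 on O2 and O4 as its carbonyl oxygen. That acid is trifluoroacetic acid in the trifluoromethyl member and acetic acid in the methyl member.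

Electronic energy and the gas phase hold for every barrier here; both levels are asked on one set of geometries, optimised at B3LYP-D3(BJ)/def2-SVP; which barrier is the lower is said only for gaps over 1.0 kcal/mol; the two barriers have one kind of zero: the separated molecules. For the trifluoromethyl member the barrier at B3LYP-D3(BJ)/def2-SVP is 9.2 kcal/mol, for the methyl member it is 15.0 kcal/mol; between the two lies a gap of 5.8 kcal/mol, the trifluoromethyl member being the lower. The barriers at B3LYP-D3(BJ)/def2-TZVP are 9.8 kcal/mol for the trifluoromethyl member and 16.3 kcal/mol for the methyl member; between the two lies a gap of 6.5 kcal/mol, the trifluoromethyl member being the lower. From B3LYP-D3(BJ)/def2-SVP to B3LYP-D3(BJ)/def2-TZVP the trifluoromethyl member's barrier moves by +0.6 kcal/mol and the methyl member's by +1.3 kcal/mol; with its sign, as the methyl member's barrier less the trifluoromethyl member's, the gap reads +5.8 kcal/mol and then +6.5 kcal/mol: a move of 0.7 kcal/mol. For the 551 pairs counted in this class, which 404 reactions make up, the sizes of the moves have these medians: 1.8 kcal/mol for a barrier, 0.5 kcal/mol for a gap; for eight of ten gaps the move is 1.0 kcal/mol or less; counted over the 390 pairs whose gap is called at B3LYP-D3(BJ)/def2-SVP: the same order at B3LYP-D3(BJ)/def2-TZVP in 355, the other order in none, too close to call in 35; this pair is one of those counted. Should a further pair of this class come up, carry the gap over from B3LYP-D3(BJ)/def2-SVP to B3LYP-D3(BJ)/def2-TZVP unchanged and allow 1.0 kcal/mol, which covers eight cases of ten; the barriers themselves move at least twice as far: 1.8 kcal/mol in the median against 0.5 kcal/mol; these numbers are on the change of level alone, not on how true either level is. This pair's own move of the gap, 0.7 kcal/mol, lies within the 1.0 kcal/mol of eight in ten; and the order stands: the lower barrier is the trifluoromethyl member's at B3LYP-D3(BJ)/def2-SVP and at B3LYP-D3(BJ)/def2-TZVP.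

How often such an estimate holds was counted on some computed cases of the class; for further cases it may hold less often.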